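Question: for the step `N/[CH:7]=[C:5](/N)C[C:2](=O)[OH:1]>>N[CH:7]([OH:1])[C:5]1(N)C[C:2]1=O`, which bonds change, and how does the barrier move when the saddle point and its minima are taken to other levels of theory?

Two bonds have to be made and one has to be given up. C2-C5 forms and C7-O1 forms. C2-O1 breaks. In the reactant `N/[CH:7]=[C:5](/N)C[C:2](=O)[OH:1]`, C2 is the carbon of the carboxylic acid group and O1 is the oxygen of its hydroxyl group. C5 and C7 are the two carbons of the alkene; each of them bears an amino group, and a methylene group links C5 to C2. In the drawn structures C5-C7 drops to a single bond. Once C2 is joined to C5, these two atoms and the methylene carbon make up a three-membered ring, so the product `N[CH:7]([OH:1])[C:5]1(N)C[C:2]1=O` is a cyclopropanone. The hydroxyl group leaves the acid carbon and ends on C7, which then carries an amino group, a hydroxyl group and one hydrogen atom. At the saddle point the reacting atoms O1, C2, C5 and C7 form a ring of four atoms.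

What does this exchange cost, and where does the product lie relative to the reactant? A convention comes ahead of the energies: the level is B3LYP-D3(BJ)/def2-SVP in the gas phase and the energies are given in electronic energy, unless something else is named; a barrier is counted from the minimum at the reactant end of the path. For the climb to the saddle point the calculation gives a barrier of 78.7 kcal/mol in electronic energy above the minimum at the reactant end of the path at B3LYP-D3(BJ)/def2-SVP in the gas phase. For the whole step it gives a reaction energy of 45.3 kcal/mol in electronic energy between the minima at the two ends of the path at B3LYP-D3(BJ)/def2-SVP in the gas phase.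

How much of that number belongs to the level? The structures stay as they were optimised, and only the energy is worked out anew. What does the dispersion term contribute? For the climb the calculation then gives a barrier of 78.8 kcal/mol in electronic energy above the minimum at the reactant end of the path at B3LYP/def2-SVP//B3LYP-D3(BJ)/def2-SVP in the gas phase. Seen from the other side, at B3LYP-D3(BJ)/def2-SVP, in electronic energy, the D3(BJ) dispersion term moves the barrier, counted from the minimum at the reactant end of the path, by 0.0 kcal/mol, which counts as about the same. For the whole step the calculation gives a reaction energy of 45.1 kcal/mol in electronic energy between the minima at the two ends of the path at B3LYP/def2-SVP//B3LYP-D3(BJ)/def2-SVP in the gas phase.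

What happens with the next level by name? Here the calculation gives a barrier of 80.9 kcal/mol in electronic energy above the minimum at the reactant end of the path at M06-2X/def2-TZVP//B3LYP-D3(BJ)/def2-SVP in the gas phase. Set against the geometry's own level, in electronic energy in the gas phase, the change from B3LYP-D3(BJ)/def2-SVP to M06-2X/def2-TZVP//B3LYP-D3(BJ)/def2-SVP raises the barrier, counted from the minimum at the reactant end of the path, by 2.2 kcal/mol. For the two ends of the path it gives a reaction energy of 42.3 kcal/mol in electronic energy between the minima at the two ends of the path at M06-2X/def2-TZVP//B3LYP-D3(BJ)/def2-SVP in the gas phase.

One level remains. For the climb the calculation gives a barrier of 78.7 kcal/mol in electronic energy above the minimum at the reactant end of the path at ωB97M-V/def2-TZVP//B3LYP-D3(BJ)/def2-SVP in the gas phase. The step as a whole comes out as a reaction energy of 42.5 kcal/mol in electronic energy between the minima at the two ends of the path at ωB97M-V/def2-TZVP//B3LYP-D3(BJ)/def2-SVP in the gas phase. As for the shift, in electronic energy in the gas phase, the change from B3LYP-D3(BJ)/def2-SVP to ωB97M-V/def2-TZVP//B3LYP-D3(BJ)/def2-SVP moves the barrier, counted from the minimum at the reactant end of the path, by 0.1 kcal/mol, which counts as about the same.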